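The nitrone `[CH2:6]=[N+:5]([O-:7])C1CC1` carries a cyclopropyl group on N5, and O7 and the methylene carbon C6 are both bound to that same nitrogen. Its partner `C[C:3](C)=[CH:2][N+](=O)[O-]` is an alkene with two methyl groups on C3 and a nitro group on C2, which also bears one hydrogen. The second member keeps the nitrone and the two methyl groups and has a trifluoromethyl group on C2, as in `CC(C)=CC(F)(F)F`. The reaction of the nitro member is drawn as `C1CC1[N+:5](=[CH2:6])[O-:7].C[C:3](C)=[CH:2][N+](=O)[O-]>>C[C:3]1(C)[O:7][N:5](C2CC2)[CH2:6][C@@H:2]1[N+](=O)[O-]`. Two bonds form, C6-C2 and O7-C3, while C2-C3 and C6-N5 drop to single bonds, and the product has a ring of five atoms. The varied group sits directly on an atom that gains a bond, next to C3, the atom that takes up the other new bond.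

From these structures the forecaster reasoned that the nitrone would react best with an electron-poor alkene. It argued that a nitro group conjugated with the double bond would lower the alkene's empty orbital sharply and spread the charge building at C2. The trifluoromethyl group was thought to withdraw only inductively and to lower that orbital much less. The forecaster assumed that the cost of forming O7-C3 at the dimethyl carbon would be shared by both members and would cancel. The forecaster concluded that the nitro member would have the lower barrier; it guessed the size of the gap from the difference between a conjugating group and a purely inductive one.

Energies are given in electronic energy at ωB97M-V/def2-TZVP//B3LYP-D3(BJ)/def2-SVP in the gas phase and a barrier is counted from the separated molecules, unless something else is named. The blind forecast that the nitro member would have the lower barrier holds: the barrier in electronic energy above the separated molecules at ωB97M-V/def2-TZVP//B3LYP-D3(BJ)/def2-SVP in the gas phase for the trifluoromethyl member, 10.0 kcal/mol, is higher than that for the nitro member, 8.0 kcal/mol. On the size of the gap, the blind forecast of 5.0 kcal/mol for the gap by which the nitro member would lie below the other, both barriers taken in electronic energy above the separated molecules at ωB97M-V/def2-TZVP//B3LYP-D3(BJ)/def2-SVP in the gas phase, came out 3.0 kcal/mol too large. For the exchange of the trifluoromethyl group against the nitro group on C2, the calculation finds that the barrier in electronic energy above the separated molecules at ωB97M-V/def2-TZVP//B3LYP-D3(BJ)/def2-SVP in the gas phase of the nitro member lies 2.0 kcal/mol below that of the trifluoromethyl member.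

The next place to look is the transition state of each member, bond by bond. Bond orders are Wiberg bond orders in the IAO basis, at B3LYP-D3(BJ)/def2-SVP. The bond at the carbon that carries the varied group is C6-C2, and the mean progress of the two new bonds belongs with it: the two members are about the same in the mean share of their change in bond order that the two forming bonds have made, the share of its change in bond order that C6-C2 has made and the synchronicity, all at the transition state. The other new bond is O7-C3, at the neighbouring carbon: the share of its change in bond order that O7-C3 has made at the transition state of the trifluoromethyl member, 38%, is smaller than that at the transition state of the nitro member, 44%. Inside the nitro member, O7-C3 and C6-C2 are about equally far along at the transition state of the nitro member. As a point on the path, the transition state is central in both members. At the end of the step, the reaction energy in electronic energy between the separate, relaxed molecules of the two sides at ωB97M-V/def2-TZVP//B3LYP-D3(BJ)/def2-SVP in the gas phase for the trifluoromethyl member, -36.8 kcal/mol, and that for the nitro member, -36.3 kcal/mol, are about the same. A second pair of barriers closes the comparison: the barrier in electronic energy above the separated molecules at B3LYP-D3(BJ)/def2-SVP in the gas phase for the trifluoromethyl member, 3.9 kcal/mol, and that for the nitro member, 3.2 kcal/mol, are about the same.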